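`[Rh+2:2]<-1<-2<-3<-4(<-[cH]5[cH]1[cH]4[cH-]2[cH]53)(<-[n:4]1c(nnc2c1cncc2)-c1nccc[cH:6]1)[O:5]C(=[O:3])C(C)(C)C`

Both sides of this step keep the ring ligand on rhodium, the Rh2-N4 bond, and the fused heteroaromatic frame with its pyridine substituent. The step runs thus: `[Rh+2:2]<-1<-2<-3<-4(<-[cH]5[cH]1[cH]4[cH-]2[cH]53)(<-[n:4]1c(nnc2c1cncc2)-c1nccc[cH:6]1)[O:5]C(=[O:3])C(C)(C)C>>[Rh+2:2]<-1<-2<-3<-4<-5(<-[O:5]=C(C(C)(C)C)[OH:3])([c:6]6cccnc6-c6nnc7c(cncc7)[n:4]56)<-[cH-]5[cH]4[cH]1[cH]3[cH]25`. The step is a carbon-hydrogen cleavage at rhodium in which a bound carboxylate takes the hydrogen. Arrows in the drawing mark ligand atoms that lend electrons to the metal, and neighbouring carbons with arrows are held side-on as one unit. Behind energies and geometries stands the neural network potential OrbMol v2. The ligands of Rh2 at the start include cyclopentadienyl and pivalate. The pivalate holds the metal through O5, and O3 is its other oxygen, with a tert-butyl group on the carboxylate carbon. N4 belongs to a triazine ring fused to a pyridine, and the second pyridine hangs on the triazine carbon beside N4, with C6 next to the carbon bearing that link. In the drawing Rh2-C6 and H6-O3 form while C6-H6 breaks. The new Rh2-C6 bond closes a ring through N4 and the carbons linking the two heterocycles, while the acid formed from the pivalate stays on the metal through O5.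

What total charge does the assembly carry? The complex carries one positive charge, and the counterion was left out. How far from the metal does C6 stand before the step? At the start C6 is within reach of Rh2, a contact that is not drawn. Rh2-C6 is 2.54 Å in the starting form, 2.22 Å at the top of the barrier and 2.03 Å in the final form. How far has the hydrogen travelled at the saddle? C6-H6 is 1.09 Å in the starting form and 1.26 Å at the top of the barrier, and H6-O3 is 1.40 Å at the top of the barrier and 0.98 Å in the final form. At the top of the barrier the angle C6-H6-O3 comes to 165°. The remaining contacts on the metal follow. Rh2-O5 goes from 2.01 Å through 2.05 Å at the top of the barrier to 2.13 Å. Rh2-N4 goes from 2.10 Å through 2.10 Å at the top of the barrier to 2.09 Å. The angle O5-Rh2-C6 measures 101° at the top of the barrier. Within the new ring, the angle N4-Rh2-C6 is 77° at the top of the barrier and 79° in the final form.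

The energies come last. OrbMol v2 imitates ωB97M-V/def2-TZVPD, and a small network trained at that level on similar steps corrected its electronic energies. Zero-point energy is missing from the electronic energies, while a hydrogen moves in this step. Barriers count from the starting form, as gas-phase electronic energy. The path crosses a saddle point 4.1 kcal/mol above the start. The barrier is that of a single initial conformer. The barrier is counted from the form with a free carboxylate arm, not from the chelate. The end lies 17.9 kcal/mol below the start. The final form then faces 22.0 kcal/mol for the reverse step.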